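The nitrile oxide `C[Si](C)(C)[C:6]#[N+:4][O-:7]` carries a trimethylsilyl group on C6, and the nitrile oxide `CCC#[N+][O-]` carries an ethyl group on the same atom. The partner in both reactions is the alkyne `[CH:5]#[C:3]OC`, with its methoxy group on C3 and a hydrogen on the terminal carbon C5. Drawn with labels, the reaction is `C[Si](C)(C)[C:6]#[N+:4][O-:7].CO[C:3]#[CH:5]>>CO[c:3]1[o:7][n:4][c:6]([Si](C)(C)C)[cH:5]1` for the trimethylsilyl member and `CC[C:6]#[N+:4][O-:7].CO[C:3]#[CH:5]>>CC[c:6]1[n:4][o:7][c:3](OC)[cH:5]1` for the ethyl member. Two bonds form, C6-C5 and O7-C3, and the product is a five-membered ring. The varied group stands on a reacting atom, at one end of the new bond C6-C5.

From the structures the forecaster reasoned that the barrier would depend mainly on how willingly C6 would accept electron density from C5. An ethyl group on C6 was expected to raise the acceptor orbital of the nitrile oxide somewhat and to work slightly against the cycloaddition. The forecaster reasoned that silicon on C6 would lower that acceptor orbital through its low-lying silicon-carbon antibonding orbitals and would make C6 a better acceptor toward C5. The silyl group was also expected to help the dipole bend at C6. The forecaster judged that approach at the unsubstituted carbon C5 would cost little in either member. The forecaster concluded that the trimethylsilyl member would have the lower barrier and guessed the size of the gap between the two.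

In the calculation, energies are given in electronic energy at ωB97M-V/def2-TZVP//B3LYP-D3(BJ)/def2-SVP in the gas phase and a barrier is counted from the complex of the two partners, unless something else is named. As to the direction of the effect, the blind forecast that the trimethylsilyl member would have the lower barrier does not hold: the barrier in electronic energy above the complex of the two partners at ωB97M-V/def2-TZVP//B3LYP-D3(BJ)/def2-SVP in the gas phase for the trimethylsilyl member, 24.3 kcal/mol, is higher than that for the ethyl member, 19.4 kcal/mol. The blind forecast of 1.5 kcal/mol for the gap by which the trimethylsilyl member would lie below the other, both barriers taken in electronic energy above the complex of the two partners at ωB97M-V/def2-TZVP//B3LYP-D3(BJ)/def2-SVP in the gas phase, came out 6.4 kcal/mol too large. Between the two members, the barrier in electronic energy above the complex of the two partners at ωB97M-V/def2-TZVP//B3LYP-D3(BJ)/def2-SVP in the gas phase of the trimethylsilyl member lies 4.9 kcal/mol above that of the ethyl member.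

The transition states come next, atom by atom and bond by bond. Bond orders are Wiberg bond orders in the IAO basis and charges are IAO charges, at B3LYP-D3(BJ)/def2-SVP. The transition state is early in both members. Attention turns to C6, the carrier of the varied group. At this atom, the charge on C6 at the transition state of the ethyl member, 0.05 e, is more positive than that at the transition state of the trimethylsilyl member, -0.24 e. O7, the atom that closes onto C3, is the next to look at. The ethyl member shows O7 with a charge of -0.39 e at the transition state of the ethyl member, and the trimethylsilyl member shows O7 with a charge of -0.37 e at the transition state of the trimethylsilyl member. The remaining questions concern the progress of the two new bonds, how evenly they form, and the alkyne carbons C5 and C3. On these, the two members are about the same in the mean share of their change in bond order that the two forming bonds have made, the charge on C5, the charge on C3 and the synchronicity, all at the transition state.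

The path ends at the five-membered ring drawn above. At this end, the reaction energy in electronic energy between the minima at the two ends of the path at ωB97M-V/def2-TZVP//B3LYP-D3(BJ)/def2-SVP in the gas phase for the ethyl member, -88.4 kcal/mol, is lower than that for the trimethylsilyl member, -73.5 kcal/mol.

The geometries come with energies of their own. The ethyl member has a barrier for the ethyl member of 16.1 kcal/mol in electronic energy above the complex of the two partners at B3LYP-D3(BJ)/def2-SVP in the gas phase. The trimethylsilyl member has a barrier for the trimethylsilyl member of 20.9 kcal/mol in electronic energy above the complex of the two partners at B3LYP-D3(BJ)/def2-SVP in the gas phase.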